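`CC(=O)[N-:3]/[N+:7](C)=[N:4]/C(F)(F)F.C[C:2]#[CH:5]>>CC(=O)[N:3]1[N:7](C)[N:4](C(F)(F)F)[C:2](C)=[CH:5]1`

`CC(=O)[N-:3]/[N+:7](C)=[N:4]/C(F)(F)F.Cl[C:2]#[CH:5]>>CC(=O)[N:3]1[N:7](C)[N:4](C(F)(F)F)[C:2](Cl)=[CH:5]1`

As drawn, from left to right, either reaction is a 1,3-dipolar cycloaddition of an azimine to an alkyne.

Both the methyl member and the chloro member start from the same azimine, an open chain of three nitrogen atoms. At one end of the chain, N3 carries an acetyl group and the formal negative charge. The central atom N7 carries a methyl group and the formal positive charge. At the other end, N4 carries a trifluoromethyl group and is joined to N7 by a double bond. The partner in each reaction is a terminal alkyne, with the triple bond C2-C5 and a hydrogen on C5. Two bonds form in both reactions: N4-C2 and N3-C5. The drawing shows no bond cut: N4-N7 drops to a single bond, and C2-C5 becomes a double bond. The one group that is changed stands on C2, an atom of the new bond N4-C2: the methyl member has a methyl group there, the chloro member a chlorine atom. Each product is a neutral ring of five atoms, with N3, N7, N4, C2 and C5 in that sequence and the ring's double bond between C2 and C5.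

The two barriers have one kind of zero: the separated molecules; the geometries come from B3LYP-D3(BJ)/def2-SVP for both levels; a gap is called only where it is larger than 1.0 kcal/mol; electronic energy and the gas phase hold for every barrier here.

At M06-2X/def2-TZVP one finds a barrier of 14.3 kcal/mol for the methyl member and of 15.5 kcal/mol for the chloro member; the methyl member's is the lower by 1.2 kcal/mol.

At ωB97M-V/def2-TZVP, the methyl member has a barrier of 14.0 kcal/mol and the chloro member one of 14.6 kcal/mol; with 0.6 kcal/mol between the two, the barriers are too close to call.

Set against M06-2X/def2-TZVP, ωB97M-V/def2-TZVP moves the methyl member's barrier by -0.3 kcal/mol and the chloro member's by -0.9 kcal/mol; the chloro member's barrier less the methyl member's makes a gap of +1.2 kcal/mol before the change and of +0.6 kcal/mol after, a move of 0.6 kcal/mol.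

Across 570 counted pairs of 377 reactions in this class, the same change of level moves a barrier by 1.0 kcal/mol in the median and a pair's gap by 0.4 kcal/mol, sizes without sign; eight of ten gaps move by 0.8 kcal/mol or less; the order that is called at M06-2X/def2-TZVP, in 402 pairs, stands at ωB97M-V/def2-TZVP in 358, is turned round in none and is too close to call in 44; this pair is one of those counted.

Where a further pair of the class comes in, what the gap is at M06-2X/def2-TZVP serves as the estimate at ωB97M-V/def2-TZVP, and 0.8 kcal/mol is what eight of ten keep within; a barrier by itself moves by 1.0 kcal/mol in the median, at least twice as far as a gap (0.4 kcal/mol); these numbers leave aside how near either level comes to the truth.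

With 0.6 kcal/mol, the move of this pair's gap lies within the 0.8 kcal/mol that eight of ten keep; and the order that is called at M06-2X/def2-TZVP cannot be called at ωB97M-V/def2-TZVP.

How often such an estimate holds was counted on some computed cases of the class; for further cases it may hold less often.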